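In `N#Cc1cccc(-c2ccc[c:8]([N+:1]#[C-:3])c2)c1>>N#Cc1cccc(-c2ccc[c:8]([C:3]#[N:1])c2)c1`, the reacting ring carbon C8 belongs to a biphenyl, and the group on it is an isocyano group, with N1 bound to the ring and C3 at the free end. As drawn, N1 bears the formal positive charge and C3 the formal negative charge. Both ring neighbours of C8 carry hydrogen, so no substituent stands directly beside the reacting group. On this ring, the link to the second ring stands meta to C8. Each of the two rings has six carbon atoms, and a single bond joins them. The second ring carries a cyano group meta to that link, and this group takes no part in the bonds that change.

Reading across to the product, the isocyano group has become a cyano group: C3 stands on the ring and N1 at the free end, and the formal charges are gone. No atom enters or leaves, so the two structures are isomers. On each side C8 keeps its two ring bonds and carries one bond out of the ring. What differs is the atom at the far end of that bond: N1 in the reactant and C3 in the product. One bond forms and one breaks. The link between the two atoms of the group is drawn as a triple bond on both sides. The product carries a cyano group on each ring in the same relation to the biaryl link, so its two halves are alike as drawn. What the drawings leave open is the height of the saddle point between these two structures.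

Energies are electronic, at B3LYP-D3(BJ)/def2-SVP; the barrier is counted from the minimum at the reactant end of the path; each number in a solvent rests on single points at the gas-phase geometries and is set against the gas phase; 0.5 kcal/mol or less counts as about the same. For this shift of the ring carbon from N1 to C3, the calculation finds a barrier of 42.2 kcal/mol in the gas phase. The conductor-like model raises the barrier by 0.3 kcal/mol in acetonitrile and raises it by 0.2 kcal/mol in toluene: both count as about the same as in the gas phase. SMD lowers the barrier by 0.5 kcal/mol in acetonitrile and lowers it by 0.3 kcal/mol in toluene: both count as about the same as in the gas phase. The two continuum models part most for acetonitrile: SMD gives a barrier 0.8 kcal/mol lower than the conductor-like model. By charge is meant the IAO charge. The labelled atoms as drawn are the ring carbon C8 and the two atoms of the isocyano group, N1 and C3; at them C8-N1 breaks and C8-C3 forms. The labelled atoms bear about as much charge, whatever its sign, at the transition state as at the reactant end of the path. Take 100 steps computed alike whose labelled atoms bear about as much charge, signs aside, at the transition state: acetonitrile in the conductor-like model lowers the barrier in 51 of them, leaves it about the same in 33 and raises it in 16; this step is among the 33 with about the same barrier; in SMD acetonitrile leaves this step's barrier about the same.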